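`CC(C)[C:6]1=[CH:9][C@H:8](C)[C:5](=[O:7])[CH2:1]1`

I look at the groups first. The ring has five atoms. C5 is the ketone carbon, double-bonded to O7, and it sits between C8 and C1. C8 carries a methyl group and one hydrogen. C1 is a methylene group. C6 carries an isopropyl group and is double-bonded to C9, and C9 is bonded to C8. Now the step as drawn: `CC(C)[C:6]1=[CH:9][C@H:8](C)[C:5](=[O:7])[CH2:1]1>>CC(C)[C:6](/[CH:9]=[CH:8]/C)=[CH2:1].[C-:5]#[O+:7]`.

As drawn, from left to right, this step is a cheletropic loss of carbon monoxide from a cyclic ketone to a diene.

I read the changes off the two sides. C8-C5 breaks. C1-C5 breaks. C5 and O7 leave as carbon monoxide, and C5-O7 rises to a triple bond. C8-C9 rises to a double bond. C6-C1 rises to a double bond. C9-C6 drops to a single bond. That gives me my open questions. How high is the saddle point between these two sides? Which kind of energy do I quote it in? From which minimum do I count? And where does the step end?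

I need a convention before any number. Barriers are counted from the reactant at its lowest located minimum; unless something else is named they are given in electronic energy, in the gas phase, at ωB97M-V/def2-TZVP//B3LYP-D3(BJ)/def2-SVP.

I begin with the bare electronic energy. This step faces a barrier in electronic energy above the reactant at its lowest located minimum at ωB97M-V/def2-TZVP//B3LYP-D3(BJ)/def2-SVP in the gas phase that comes to 55.7 kcal/mol. Next I add the vibrations at their zero point. With them the step faces a barrier in electronic energy with zero-point energy above the reactant at its lowest located minimum at ωB97M-V/def2-TZVP//B3LYP-D3(BJ)/def2-SVP in the gas phase that comes to 53.1 kcal/mol. Then I go on to enthalpy. Here I get a barrier in enthalpy above the reactant at its lowest located minimum at ωB97M-V/def2-TZVP//B3LYP-D3(BJ)/def2-SVP in the gas phase that comes to 53.6 kcal/mol. Free energy comes next, with every vibration harmonic. Now I have a barrier in free energy (harmonic, 1 atm) above the reactant at its lowest located minimum at ωB97M-V/def2-TZVP//B3LYP-D3(BJ)/def2-SVP in the gas phase that comes to 52.3 kcal/mol. I check that move at the level of the geometries as well. Going from electronic energy to free energy (harmonic, 1 atm) at B3LYP-D3(BJ)/def2-SVP in the gas phase lowers the barrier, counted from the reactant at its lowest located minimum, by 3.4 kcal/mol.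

Then the low modes get their own treatment. That leaves me with a barrier in free energy (low modes after Grimme, 1 atm) above the reactant at its lowest located minimum at ωB97M-V/def2-TZVP//B3LYP-D3(BJ)/def2-SVP in the gas phase that comes to 52.4 kcal/mol. One choice remains, the standard state. A standard state is the reference concentration or pressure at which every species is taken when its free energy is quoted, and for a dissolved species it is a fixed molar concentration. I switch to that reference and take the harmonic vibrations again. I arrive at a barrier in free energy (harmonic, 1 M) above the reactant at its lowest located minimum at ωB97M-V/def2-TZVP//B3LYP-D3(BJ)/def2-SVP in the gas phase that comes to 52.3 kcal/mol. Then I bring back the treatment of the low modes. Now I reach a barrier in free energy (low modes after Grimme, 1 M) above the reactant at its lowest located minimum at ωB97M-V/def2-TZVP//B3LYP-D3(BJ)/def2-SVP in the gas phase that comes to 52.4 kcal/mol.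

Next, the starting point. The path has a minimum of its own at its reactant end, and I can begin the count there. This count yields a barrier in electronic energy above the minimum at the reactant end of the path at ωB97M-V/def2-TZVP//B3LYP-D3(BJ)/def2-SVP in the gas phase that comes to 55.6 kcal/mol.

One question is left: where does the step lead? I take the two ends of the path. The calculation finds a 24.5 kcal/mol reaction energy in electronic energy between the minima at the two ends of the path at ωB97M-V/def2-TZVP//B3LYP-D3(BJ)/def2-SVP in the gas phase. I also want the figure from the method behind the geometries. It comes out as a 28.3 kcal/mol reaction energy in electronic energy between the minima at the two ends of the path at B3LYP-D3(BJ)/def2-SVP in the gas phase.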